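What did the forecaster have to go on? Only the drawn molecules, the list of bonds that change, the method and the medium. It had no geometry, no orbital energy and no number from any calculation.

Who are the two reactants? In the naming used below, partner A is `[CH2:3]=[CH:7]/[CH:2]=[CH:8]\OC(C)=O`, which bears C2, C3, C7 and C8, and partner B is `[CH2:9]=[CH:5]C=O`, which bears C5 and C9. In partner A an acetoxy group hangs on C8, and the chain runs from C8 through C2 and C7 to the methylene end C3. In partner B the aldehyde group is attached to C5, and C9 is a methylene end.

What must happen can be read from the drawings. C3-C9 forms and C8-C5 forms, so a six-membered carbocycle closes. C3-C7 drops to a single bond, C2-C8 drops to a single bond, and C9-C5 drops to a single bond. C7-C2 rises to a double bond. In the product the acetoxy group and the aldehyde group stand on neighbouring ring carbons.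

Which new bond did the forecaster think would be tighter at the saddle point? The forecaster mistakenly reasoned that C8, with its oxygen substituent, and C5, with its carbonyl substituent, were the two most polarised atoms of the pair, whereas those substituents make C3 the nucleophilic end of partner A and C9 the electrophilic end of partner B. On that premise it expected the bond between C8 and C5 to be the more advanced one. The contact between the two methylene ends, it thought, would be the longer of the two.

How high did it expect the climb to be? The forecaster argued that the exo arrangement and the s-cis arrangement would both add to the cost. It also thought that the cis placement of the acetoxy group would make the reactive shape of partner A harder to reach, and that entropy would add to a free energy.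

Where on the path did it expect the saddle point? The forecaster assumed a strong release of energy and long, uneven forming bonds, and it concluded that the transition state would be early.

Now the optimised structure. The reacting atoms form a ring of six atoms in an exo arrangement, with the aldehyde carbonyl group s-cis to the reacting double bond beside it, and the stationary point has a single imaginary frequency of 508i cm-1. As to the course of the path, the path has a single stage.

How long is the contact between the methylene ends? The saddle point geometry has C3-C9 measuring 1.97 Å at the transition state. For this distance, the forecast of 2.45 Å for C3-C9 was 0.48 Å too long.

And the bond between the two substituted carbons? The same geometry shows C8-C5 measuring 2.77 Å. The forecast of 2.15 Å for C8-C5 was 0.62 Å too short.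

What moves in the imaginary mode? In that vibration C3-C9 makes up 89% of the stretching of the two forming bonds in the imaginary mode.

How far have the bonds come? A convention is needed here: bond orders are Wiberg bond orders in the IAO basis and charges are IAO charges, at B3LYP-D3(BJ)/def2-SVP. By that count C3-C9 has made 51% of its change in bond order at the transition state, and C8-C5 has made 18% of its change in bond order. Inside partner A the analysis finds a C3-C7 bond order of 1.39 and a C2-C8 bond order of 1.50. Across both new bonds, on average the two forming bonds stand at 35% of their change in bond order. On the position of the saddle point along the path: the blind forecast that the transition state would be early holds: the transition state is early.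

What does the reaction cost and return? Energies need their own convention: unless something else is named, an energy here is a free energy (harmonic, 1 M) at ωB97X-D/def2-TZVP on geometries from B3LYP-D3(BJ)/def2-SVP in the gas phase, and a barrier is counted from the separated molecules. Ring closure comes with a reaction energy of -26.8 kcal/mol in free energy (harmonic, 1 M) between the separate, relaxed molecules of the two sides at ωB97X-D/def2-TZVP//B3LYP-D3(BJ)/def2-SVP in the gas phase. To get there the two partners must pass a barrier of 33.0 kcal/mol in free energy (harmonic, 1 M) above the separated molecules at ωB97X-D/def2-TZVP//B3LYP-D3(BJ)/def2-SVP in the gas phase. Regarding that height, the blind forecast of 27.0 kcal/mol for the barrier in free energy (harmonic, 1 M) above the separated molecules at ωB97X-D/def2-TZVP//B3LYP-D3(BJ)/def2-SVP in the gas phase was 6.0 kcal/mol too low.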